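Two bonds have to be made in `C[C:9](=[CH2:6])[C:5](F)=[CH2:8].CC(C)OC[CH:3]=[O:7]>>CC(C)OC[C@@H:3]1[CH2:6][C:9](C)=[C:5](F)[CH2:8][O:7]1`: C6-C3 and C8-O7. In the same step C3-O7 drops to a single bond, C6-C9 drops to a single bond, C5-C8 drops to a single bond, and C9-C5 rises to a double bond. C6 and C8 are the methylene ends of a chain of four carbons, in which C9 carries a methyl group and C5 a fluorine atom. C3 is the aldehyde carbon, joined to O7, and it bears a side chain with an ether oxygen. The four carbons of the chain and the pair C3 and O7 close into a six-membered ring in the product `CC1=C(F)CO[C@H](COC(C)C)C1`, where the methyl group and the fluorine atom stand on the two ends of the remaining double bond. The step drawn here, read from left to right, is a hetero-Diels-Alder reaction of a diene with a heterodienophile.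

The saddle point and the minima on both sides were optimised at B3LYP-D3(BJ)/def2-SVP. At the saddle point the reacting atoms form a ring of six atoms, and the shape is exo. Every other level named below is a single point on these optimised structures. How high is the barrier to this saddle point, what reaction energy belongs to the step, and how far do these numbers differ from level to level?

What follows is electronic energy at B3LYP-D3(BJ)/def2-SVP in the gas phase, with each barrier counted from the separated molecules, wherever nothing else is named. The climb to the saddle point comes out as a 20.4 kcal/mol barrier at B3LYP-D3(BJ)/def2-SVP in the gas phase, in electronic energy, above the separated molecules. For the whole step the calculation finds a -30.0 kcal/mol reaction energy at B3LYP-D3(BJ)/def2-SVP in the gas phase, in electronic energy, between the separate, relaxed molecules of the two sides.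

Take the basis set next: what does B3LYP-D3(BJ)/def2-TZVP give for this saddle point? On those geometries the single points yield a 24.1 kcal/mol barrier at B3LYP-D3(BJ)/def2-TZVP//B3LYP-D3(BJ)/def2-SVP in the gas phase, in electronic energy, above the separated molecules. The step as a whole comes with a -21.3 kcal/mol reaction energy at B3LYP-D3(BJ)/def2-TZVP//B3LYP-D3(BJ)/def2-SVP in the gas phase, in electronic energy, between the separate, relaxed molecules of the two sides. With B3LYP-D3(BJ)/def2-SVP as the reference, B3LYP-D3(BJ)/def2-TZVP//B3LYP-D3(BJ)/def2-SVP gives a barrier, counted from the separated molecules, that is 3.7 kcal/mol higher, in electronic energy in the gas phase.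

Then the functional: what does PBE0-D3(BJ)/def2-SVP give, with the basis set of the optimisation? On the same geometries the single points return an 18.3 kcal/mol barrier at PBE0-D3(BJ)/def2-SVP//B3LYP-D3(BJ)/def2-SVP in the gas phase, in electronic energy, above the separated molecules. For the whole step there stands a -38.3 kcal/mol reaction energy at PBE0-D3(BJ)/def2-SVP//B3LYP-D3(BJ)/def2-SVP in the gas phase, in electronic energy, between the separate, relaxed molecules of the two sides. With B3LYP-D3(BJ)/def2-SVP as the reference, PBE0-D3(BJ)/def2-SVP//B3LYP-D3(BJ)/def2-SVP gives a barrier, counted from the separated molecules, that is 2.1 kcal/mol lower, in electronic energy in the gas phase.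

One level remains, with another functional and another basis set: what does ωB97X-D/def2-TZVP give for this saddle point? On those same geometries the single points come to a 27.1 kcal/mol barrier at ωB97X-D/def2-TZVP//B3LYP-D3(BJ)/def2-SVP in the gas phase, in electronic energy, above the separated molecules. The step as a whole carries a -27.3 kcal/mol reaction energy at ωB97X-D/def2-TZVP//B3LYP-D3(BJ)/def2-SVP in the gas phase, in electronic energy, between the separate, relaxed molecules of the two sides. With B3LYP-D3(BJ)/def2-SVP as the reference, ωB97X-D/def2-TZVP//B3LYP-D3(BJ)/def2-SVP gives a barrier, counted from the separated molecules, that is 6.7 kcal/mol higher, in electronic energy in the gas phase.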